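Begin with the bonds that have to be made and broken in `N#CC[S:3](=O)CC#N.C1CC1[C:2](=[O:6])[O:5][OH:8]>>N#CC[S:3](=O)(CC#N)=[O:8].C1CC1[C:2]([OH:6])=[O:5]`: S3-O8 forms and H8-O6 forms, while O8-H8 breaks and O8-O5 breaks. What happens at the carbon between the two oxygens? As drawn, O5-C2 rises to a double bond and C2-O6 drops to a single bond, so the acid on the right carries its hydrogen on O6. The step drawn here, read from left to right, is an oxidation of a sulfoxide to a sulfone by a peracid. The barrier is computed for the neutral sulfoxide and the neutral peracid in the gas phase, so it gives no rate, and this step alone does not show how a sulfoxide compares with its sulfide.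

Where do the structures of this step come from? The saddle point and the minima on both sides were optimised at B3LYP-D3(BJ)/def2-SVP in the gas phase. Every other level you meet here is a single point on those geometries. That leaves you two questions. How high is the barrier at each level? And how far does each barrier lie from the one at the geometry's own level? The setting, unless another is named: electronic energy, B3LYP-D3(BJ)/def2-SVP, the gas phase, with a barrier measured from the separated molecules.

Your starting number from the calculation is a barrier of 11.3 kcal/mol at B3LYP-D3(BJ)/def2-SVP in the gas phase, in electronic energy, above the separated molecules. What does the first single point bring? You get a barrier of 17.1 kcal/mol at B3LYP/6-31G(d)//B3LYP-D3(BJ)/def2-SVP in the gas phase, in electronic energy, above the separated molecules. The second single point comes out with a barrier of 12.7 kcal/mol at B3LYP-D3(BJ)/def2-TZVP//B3LYP-D3(BJ)/def2-SVP in the gas phase, in electronic energy, above the separated molecules. Now take the two remaining levels one at a time. The third single point has a barrier of 27.1 kcal/mol at M06-2X/def2-TZVP//B3LYP-D3(BJ)/def2-SVP in the gas phase, in electronic energy, above the separated molecules. The fourth gives you a barrier of 23.6 kcal/mol at ωB97M-V/def2-TZVP//B3LYP-D3(BJ)/def2-SVP in the gas phase, in electronic energy, above the separated molecules.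

What about the far end of the path, with the sulfone and the acid apart? Your starting number here is a -48.7 kcal/mol reaction energy at B3LYP-D3(BJ)/def2-SVP in the gas phase, in electronic energy, between the separate, relaxed molecules of the two sides. Go through the single points in the same order. You find a -49.3 kcal/mol reaction energy at B3LYP/6-31G(d)//B3LYP-D3(BJ)/def2-SVP in the gas phase, in electronic energy, between the separate, relaxed molecules of the two sides. Next comes a -63.9 kcal/mol reaction energy at B3LYP-D3(BJ)/def2-TZVP//B3LYP-D3(BJ)/def2-SVP in the gas phase, in electronic energy, between the separate, relaxed molecules of the two sides. Then you have a -65.3 kcal/mol reaction energy at M06-2X/def2-TZVP//B3LYP-D3(BJ)/def2-SVP in the gas phase, in electronic energy, between the separate, relaxed molecules of the two sides. The list closes with a -66.3 kcal/mol reaction energy at ωB97M-V/def2-TZVP//B3LYP-D3(BJ)/def2-SVP in the gas phase, in electronic energy, between the separate, relaxed molecules of the two sides.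

Now return to the barriers and set each one beside the barrier at the geometry's own level. How large is each shift, level by level? Start with the first single point: in electronic energy in the gas phase, the change from B3LYP-D3(BJ)/def2-SVP to B3LYP/6-31G(d)//B3LYP-D3(BJ)/def2-SVP raises the barrier, counted from the separated molecules, by 5.8 kcal/mol. For the second, in electronic energy in the gas phase, the change from B3LYP-D3(BJ)/def2-SVP to B3LYP-D3(BJ)/def2-TZVP//B3LYP-D3(BJ)/def2-SVP raises the barrier, counted from the separated molecules, by 1.4 kcal/mol. For the third, in electronic energy in the gas phase, the change from B3LYP-D3(BJ)/def2-SVP to M06-2X/def2-TZVP//B3LYP-D3(BJ)/def2-SVP raises the barrier, counted from the separated molecules, by 15.8 kcal/mol. And for the fourth, in electronic energy in the gas phase, the change from B3LYP-D3(BJ)/def2-SVP to ωB97M-V/def2-TZVP//B3LYP-D3(BJ)/def2-SVP raises the barrier, counted from the separated molecules, by 12.3 kcal/mol.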